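In the reactant `C[C:6]([C:1]([NH2:2])=[O:4])=[C:8](O)O`, the carbon C6 carries a methyl group and a primary amide group, and a double bond joins it to C8, which bears two hydroxyl groups. The amide group is attached to C6 through C1, which is doubly bonded to O4 and singly bonded to N2. The reaction as drawn is `C[C:6]([C:1](=[O:4])[NH2:2])=[C:8](O)O>>C[C:6](=[C:1]=[O:4])[C:8](O)(O)[NH2:2]`. Steps of two public data sets, computed anew, with the same pattern of forming, breaking and order-changing bonds between the same elements make up its class. C6 has three carbon neighbours: the methyl carbon, C1 and C8. The two carbons that exchange N2 each have three neighbours in the reactant: C1 has C6, O4 and N2, and C8 has C6 and the two hydroxyl oxygens. Neither of them bears a hydrogen. C1 and C8 are not bonded to each other, and C6 stands between them. In the step, C1-N2 breaks and C8-N2 forms, which carries the amino group, N2 with its two hydrogens, from the amide carbon to the carbon with the two hydroxyl groups. C8-C6 drops to a single bond, and C1-C6 rises to a double bond. C1-O4 is drawn as a double bond on both sides of the arrow. No hydrogen changes its atom in the drawn reaction. At the saddle point, four of the five labelled atoms, C1, N2, C8 and C6, form a ring, and C1-O4 lies outside it. The product `C[C:6](=[C:1]=[O:4])[C:8]([NH2:2])(O)O` has a ketene unit made of C6, C1 and O4, in which C1 bears no nitrogen, and C8 is now a saturated carbon bearing the amino group, two hydroxyl groups and C6. Electronic energies in the gas phase, barriers from the minimum at the reactant end of the path; both levels on geometries from B3LYP-D3(BJ)/def2-SVP. +0.2 kcal/mol: by so much this step's barrier moves from B3LYP/def2-SVP, 48.8 kcal/mol, to B3LYP-D3(BJ)/def2-SVP, 49.0 kcal/mol. That move has a median of -0.4 kcal/mol in its class (181 steps computed alike) and runs from -1.1 kcal/mol to +0.1 kcal/mol in eight of ten: this step lies over the upper end of that span. Between B3LYP/def2-SVP and B3LYP-D3(BJ)/def2-SVP the class's median move is small, -0.4 kcal/mol: on a next step of this class computed alike it is the allowance that counts: 0.7 kcal/mol around the barrier at B3LYP/def2-SVP with the median added, as in eight of ten or more of these steps. For this step too the sum came within the allowance: 48.4 kcal/mol, 0.6 kcal/mol from its barrier at B3LYP-D3(BJ)/def2-SVP; that allowance is the span's longer side: a step can lie beyond the nearer end of the span and within the allowance; taken as it is, the barrier at B3LYP/def2-SVP misses that at B3LYP-D3(BJ)/def2-SVP by 0.2 kcal/mol; this step is itself among the 181 steps counted.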